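`COC(=O)[N-:5]/[N+:9](C)=[N:6]/C.CC(=O)O[CH:7]=[CH2:3]`

Start with the partner that never changes, `C/N=[N+](\C)[N-]C(=O)OC`, which with its labels is `COC(=O)[N-:5]/[N+:9](C)=[N:6]/C`. It is a chain of three nitrogens. N5 at one end carries a methoxycarbonyl group and a formal negative charge. N9 in the middle carries a methyl group and a formal positive charge, and it is joined by a double bond to N6, which carries a methyl group of its own. The other partner is a terminal alkene. Its C3 is a bare methylene end in all four reactions, and its C7 bears the group that varies.

Written out with its labels, the acetoxy member is `COC(=O)[N-:5]/[N+:9](C)=[N:6]/C.CC(=O)O[CH:7]=[CH2:3]>>COC(=O)[N:5]1[N:9](C)[N:6](C)[C@@H:7](OC(C)=O)[CH2:3]1`. Two bonds form, N6-C7 and N5-C3, and they close a ring of five atoms: N5, N9, N6, C7 and C3. As drawn, N6-N9 drops to a single bond and so does C7-C3. The product `COC(=O)[N:5]1[CH2:3][C@H:7](OC(C)=O)[N:6](C)[N:9]1C` keeps the acetoxy group on C7, now a ring carbon bonded to N6, and C3 ends up as a ring methylene bonded to N5.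

What differs sits right on one of the reacting carbons. The acetoxy member brings `[CH2:3]=[CH:7]OC(C)=O`, with an oxygen tied straight to C7 and the acetyl part beyond it. In the methylseleno member the alkene is `[CH2:3]=[CH:7][Se]C`, with selenium on C7 and a methyl group behind the selenium. The methoxycarbonyl member uses `[CH2:3]=[CH:7]C(=O)OC`, where the carbonyl carbon of an ester stands on C7, directly beside the double bond. Last comes the cyanomethyl member with `[CH2:3]=[CH:7]CC#N`, where C7 holds a methylene carbon and the cyano group hangs on that methylene. Sorted by the atom that touches C7, the four fall into two pairs: oxygen and selenium in the acetoxy and methylseleno members, carbon in the methoxycarbonyl and cyanomethyl members.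

The forecaster reasoned that the ranking would come down to how each group tunes the double bond toward a dipole that should donate electrons into the alkene. The forecaster expected that the ester group would pull electron density out of the double bond and give the lowest barrier. The methylseleno member was expected to come second, since selenium should make the alkene a softer and more accepting partner. The forecaster judged that the cyanomethyl alkene would be close to unactivated behind its saturated carbon, and that its barrier would be clearly above those two. The forecaster argued that the oxygen lone pair of the acetoxy group would push into the alkene and work against the dipole, and that this member would have the highest barrier of the four.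

Now for the energies. In what comes next, unless something else is named, an energy here is an electronic energy at ωB97M-V/def2-TZVP on geometries from B3LYP-D3(BJ)/def2-SVP in the gas phase, and a barrier is counted from the separated molecules. The members are compared by their exo transition states, and the endo ones are left out.

On the ordering of the barriers, the blind forecast that the barriers would rise in the order the methoxycarbonyl member, the methylseleno member, the cyanomethyl member and the acetoxy member does not hold: in rising order of the barrier in electronic energy above the separated molecules at ωB97M-V/def2-TZVP//B3LYP-D3(BJ)/def2-SVP in the gas phase: the methoxycarbonyl member, 5.0 kcal/mol; the cyanomethyl member, 7.2 kcal/mol; the acetoxy member, 9.0 kcal/mol; the methylseleno member, 11.5 kcal/mol. In the calculation the four barriers span a range of 6.5 kcal/mol between the lowest and the highest value of the barrier in electronic energy above the separated molecules at ωB97M-V/def2-TZVP//B3LYP-D3(BJ)/def2-SVP in the gas phase in the series.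

With the heights in hand, the useful thing is to look inside the transition states. Two things can be asked of each one: how far the new bonds have come, and where the charge sits. For these quantities, the bond orders are of Wiberg's kind, in the IAO basis and the charges are IAO charges, at B3LYP-D3(BJ)/def2-SVP.

N6-C7 is the new bond beside the varied group, and the place to start. Among the partners tied through oxygen or selenium, the optimised structures have an N6-C7 distance of 2.15 Å at the transition state of the acetoxy member and an N6-C7 distance of 2.18 Å at the transition state of the methylseleno member. The partners tied through carbon show an N6-C7 distance of 2.19 Å at the transition state of the methoxycarbonyl member and an N6-C7 distance of 2.17 Å at the transition state of the cyanomethyl member.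

How far has this bond come in terms of bond order? N6-C7 has covered 35% of the way to its product bond order at the transition state of the acetoxy member, and N6-C7 has covered 35% of the way to its product bond order at the transition state of the methylseleno member. N6-C7 has covered 35% of the way to its product bond order at the transition state of the methoxycarbonyl member, and N6-C7 has covered 37% of the way to its product bond order at the transition state of the cyanomethyl member.

The other new bond is N5-C3, at the methylene end of the alkene. In rising order of the share of its change in bond order that N5-C3 has made at the transition state: the acetoxy member, 39%, and the cyanomethyl member, 39%, and the methylseleno member, 39%, about the same; the methoxycarbonyl member, 46%. At the transition state of the acetoxy member, N5-C3 and N6-C7 are about equally far along, and at the transition state of the cyanomethyl member, N5-C3 and N6-C7 are about equally far along. N5-C3 and N6-C7 are about equally far along at the transition state of the methylseleno member.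

Where does each transition state sit on the way from the starting molecules to the ring? The transition state of the acetoxy member is early, and the transition state of the cyanomethyl member is early. The transition state of the methylseleno member is early, while the transition state of the methoxycarbonyl member is central.

Charges come next, and C3 is the plain carbon to look at. In rising order of the charge on C3 at the transition state: the acetoxy member, -0.27 e, and the methylseleno member, -0.26 e, and the cyanomethyl member, -0.25 e, about the same; the methoxycarbonyl member, -0.22 e. N6 is the nitrogen that bonds to C7. In rising order of the charge on N6 at the transition state: the acetoxy member, -0.22 e, and the cyanomethyl member, -0.22 e, and the methylseleno member, -0.21 e, about the same; the methoxycarbonyl member, -0.17 e. C7 is the atom that carries the varied group. In rising order of the charge on C7 at the transition state: the methylseleno member, -0.27 e; the methoxycarbonyl member, -0.21 e; the cyanomethyl member, -0.12 e; the acetoxy member, 0.05 e.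

Does the charge on C7 at the transition state go along with the barrier?

Among the four members, in three of the six pairs that differ in both, the lower barrier in electronic energy above the separated molecules at ωB97M-V/def2-TZVP//B3LYP-D3(BJ)/def2-SVP in the gas phase goes with the more negative charge on C7 at the transition state, in the other three with the more positive: the two do not go one way together.

Now the reaction energies. In rising order of the reaction energy in electronic energy between the separate, relaxed molecules of the two sides at ωB97M-V/def2-TZVP//B3LYP-D3(BJ)/def2-SVP in the gas phase: the acetoxy member, -48.5 kcal/mol; the methylseleno member, -47.1 kcal/mol; the cyanomethyl member, -44.4 kcal/mol; the methoxycarbonyl member, -42.6 kcal/mol.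

Does the reaction energy go along with the barrier here?

Among the four members, in five of the six pairs that differ in both, the lower barrier in electronic energy above the separated molecules at ωB97M-V/def2-TZVP//B3LYP-D3(BJ)/def2-SVP in the gas phase goes with the higher reaction energy between the separate, relaxed molecules of the two sides, in the other one with the lower.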